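What sits on the reacting atoms, and what can a drawing settle on its own? Take the bromo member, drawn as `CC[B:7](CC)[C@@H:6]1[CH:1]=[CH:2][CH:8]=[C:4]1Br>>CC[B:7](CC)[C:4]1(Br)[CH:6]=[CH:1][CH:2]=[CH:8]1`. In the reactant, C6 carries the diethylboryl group and a hydrogen, while its ring neighbour C4 carries the bromine. Across the step, B7-C4 forms and B7-C6 breaks. As drawn, C6-C1 rises to a double bond, C8-C2 rises to a double bond, C4-C8 drops to a single bond and C2-C1 drops to a single bond. The second member, `CC[B:7](CC)[C@@H:6]1[CH:1]=[CH:2][CH:8]=[C:4]1C(F)F`, carries a difluoromethyl group on C4 in place of the bromine. That is the one change, and it stands on an atom that gains a bond.

What can the structures alone promise about the barrier? The forecaster reasoned that both groups would steady the negative charge expected at C4 in the transition state. Bromine's lone pairs should interact favourably with the incoming boron, and its antibonding orbital should take up charge from C4. The forecaster thought the difluoromethyl group would stand in the way of the diethylboryl group at C4. It reasoned that the same group should lose more conjugation with the diene than bromine on the way to the transition state, but that premise is mistaken: the difluoromethyl carbon is saturated and allows only hyperconjugation. The forecaster concluded that the bromo member would have the lower barrier, and it guessed a figure for the gap.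

Here the level is ωB97M-V/def2-TZVP//B3LYP-D3(BJ)/def2-SVP in the gas phase, energies are told in electronic energy and a barrier is measured from the reactant at its lowest located minimum, save where something else is named. The blind forecast that the bromo member would have the lower barrier does not hold: the barrier in electronic energy above the reactant at its lowest located minimum at ωB97M-V/def2-TZVP//B3LYP-D3(BJ)/def2-SVP in the gas phase for the difluoromethyl member, 6.9 kcal/mol, is lower than that for the bromo member, 8.8 kcal/mol. As for the size of the gap, the blind forecast of 1.5 kcal/mol for the gap by which the bromo member would lie below the other, both barriers taken in electronic energy above the reactant at its lowest located minimum at ωB97M-V/def2-TZVP//B3LYP-D3(BJ)/def2-SVP in the gas phase, came out 3.4 kcal/mol too large. Set side by side, the barrier in electronic energy above the reactant at its lowest located minimum at ωB97M-V/def2-TZVP//B3LYP-D3(BJ)/def2-SVP in the gas phase of the bromo member lies 1.9 kcal/mol above that of the difluoromethyl member.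

What do the two transition states look like? Bond orders are Wiberg bond orders in the IAO basis, at B3LYP-D3(BJ)/def2-SVP. The change sits on C4. The question to ask there is how long the forming bond B7-C4 is, and then how long B7-C6 is. The optimised structures show 1.81 Å for B7-C4 and 1.81 Å for B7-C6 at the transition state of the bromo member, and 1.81 Å for B7-C4 and 1.78 Å for B7-C6 at the transition state of the difluoromethyl member. Do the two bonds at boron stand level in the bromo member? B7-C4 at the transition state of the bromo member, 1.81 Å, and B7-C6, 1.81 Å, are about the same. Across the pair, the two members are about the same in the B7-C4 distance and the mean share of their change in bond order that the two forming and breaking bonds have made, all at the transition state. And where on the path do these saddle points stand? The transition state is central in both members.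

How evenly do the two bonds change? The synchronicity at the transition state of the difluoromethyl member, 0.85, is smaller than that at the transition state of the bromo member, 0.91. Where does the step end? The reaction energy in electronic energy between the reactant and the product, each at its lowest located minimum at ωB97M-V/def2-TZVP//B3LYP-D3(BJ)/def2-SVP in the gas phase for the difluoromethyl member, 2.8 kcal/mol, and that for the bromo member, 3.2 kcal/mol, are about the same.

What do the two barriers look like at the level used for the geometries? The barrier in electronic energy above the reactant at its lowest located minimum at B3LYP-D3(BJ)/def2-SVP in the gas phase for the difluoromethyl member, 9.0 kcal/mol, and that for the bromo member, 9.7 kcal/mol, are about the same.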